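Which bonds change in `COC(=O)c1ccc([S@@:6](=[O:7])[S:1][CH3:3])cc1>>COC(=O)c1ccc([S:6][OH:7])cc1.[S:1]=[CH2:3]`, and how does the computed barrier of this step stand within its class?

H3-O7 has to form, while H3-C3 and S1-S6 have to break. As drawn, from left to right, this step is a syn elimination of a thiosulfinate over five centres, giving a thiocarbonyl compound and a sulfenic acid. The reactant carries a methyl ester group on a benzene ring, and para to that group the ring bears S6. This sulfur has three partners: the ring carbon, the doubly bonded O7, and S1. S1 in turn bears the methyl carbon C3, whose three hydrogens include H3. The drawing gives S6 a defined configuration in the reactant and none in the sulfenic acid. H3 passes from C3 to O7, and O7 ends as the hydroxyl oxygen on S6. C3-S1 rises to a double bond, and C3 carries two hydrogens in the thiocarbonyl product, thioformaldehyde, with S1 as its sulfur.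

The structures are the gas-phase ones throughout, and a solvent model is laid on them in single-point calculations; each barrier stands above the reactant at its lowest located minimum; all barriers rest on electronic energies from B3LYP-D3(BJ)/def2-SVP. For this step the calculation gives a barrier of 17.9 kcal/mol in the gas phase and of 18.8 kcal/mol in a conductor-like polarizable continuum model of acetonitrile; that makes a shift of +0.9 kcal/mol. Across the 89 steps counted in this class, eight of ten shifts lie from +0.1 kcal/mol to +1.5 kcal/mol, around a median of +0.9 kcal/mol; this step, itself counted, lies within that span. If a further step of this class is in question, the class's rule gives that step's barrier in the conductor-like model of acetonitrile as the one in the gas phase plus 0.9 kcal/mol; the margin on that is 0.8 kcal/mol, the span's greatest distance from the median; what the margin covers is the shift's spread among the counted steps, not a model's error; more than half of the median shift is margin here (0.8 kcal/mol of 0.9 kcal/mol): the direction carries to a further step, the size much less so. Put to this step, the rule gives 17.9 kcal/mol plus 0.9 kcal/mol, or 18.8 kcal/mol: to the tenth the barrier computed in the conductor-like model of acetonitrile; without the 0.9 kcal/mol of the rule the gap is 0.9 kcal/mol. A basis as small as def2-SVP describes oxidised sulfur poorly. With the geometries unchanged, a better level, ωB97M-V/def2-TZVP, gives this step a gas-phase barrier of 29.6 kcal/mol.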